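`COC(=O)[C:4](C)=[N+:1]=[N-:9].CCN(C)[C:6]#[N:5]`

Two new bonds have to be made here, C4-C6 and N9-N5, and you can read both off the reaction as drawn: `COC(=O)[C:4](C)=[N+:1]=[N-:9].CCN(C)[C:6]#[N:5]>>CCN(C)[C:6]1=[N:5][N:9]=[N:1][C@:4]1(C)C(=O)OC`. As drawn, from left to right, this step is a 1,3-dipolar cycloaddition of a diazo compound to a cyano group. What else changes in the drawing? C4-N1 drops to a single bond, and C6-N5 goes from a triple to a double bond. At the transition state the reacting atoms form a ring of five atoms, with the carbonyl group on C4 s-trans. You are looking at one saddle point. How high is it, and does "the barrier" of that one saddle point come as one number or as several? Let us fix the ground rules. Unless something else is named, barriers are counted from the separated molecules and given in electronic energy, in the gas phase, at ωB97M-V/def2-TZVP//B3LYP-D3(BJ)/def2-SVP. On that basis the calculation finds a barrier of 25.2 kcal/mol at ωB97M-V/def2-TZVP//B3LYP-D3(BJ)/def2-SVP in the gas phase, in electronic energy, above the separated molecules.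

Now walk through the kinds of energy, one at a time, and keep the same saddle point in view. What happens once zero-point energy comes in? You get a barrier of 26.6 kcal/mol at ωB97M-V/def2-TZVP//B3LYP-D3(BJ)/def2-SVP in the gas phase, in electronic energy with zero-point energy, above the separated molecules. As a shift, going from electronic energy to electronic energy with zero-point energy at B3LYP-D3(BJ)/def2-SVP in the gas phase raises the barrier, counted from the separated molecules, by 1.4 kcal/mol.

What about enthalpy? The enthalpy of activation is the enthalpy of the transition state minus the enthalpy of the separated molecules. For this step you have a barrier of 25.8 kcal/mol at ωB97M-V/def2-TZVP//B3LYP-D3(BJ)/def2-SVP in the gas phase, in enthalpy, above the separated molecules. Going from electronic energy to enthalpy at B3LYP-D3(BJ)/def2-SVP in the gas phase moves the barrier, counted from the separated molecules, by 0.6 kcal/mol: the two values count as about the same.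

And free energy? Take the harmonic treatment, and you arrive at a barrier of 40.8 kcal/mol at ωB97M-V/def2-TZVP//B3LYP-D3(BJ)/def2-SVP in the gas phase, in free energy (harmonic, 1 atm), above the separated molecules. As a shift, going from electronic energy to free energy (harmonic, 1 atm) at B3LYP-D3(BJ)/def2-SVP in the gas phase raises the barrier, counted from the separated molecules, by 15.6 kcal/mol. Now handle the low modes after Grimme, and you have a barrier of 41.2 kcal/mol at ωB97M-V/def2-TZVP//B3LYP-D3(BJ)/def2-SVP in the gas phase, in free energy (low modes after Grimme, 1 atm), above the separated molecules.

One choice remains, the standard state. Back with the harmonic treatment, you find a barrier of 38.9 kcal/mol at ωB97M-V/def2-TZVP//B3LYP-D3(BJ)/def2-SVP in the gas phase, in free energy (harmonic, 1 M), above the separated molecules. With the low modes after Grimme, the same change of standard state brings you to a barrier of 39.3 kcal/mol at ωB97M-V/def2-TZVP//B3LYP-D3(BJ)/def2-SVP in the gas phase, in free energy (low modes after Grimme, 1 M), above the separated molecules. As a shift, going from electronic energy to free energy (low modes after Grimme, 1 M) at B3LYP-D3(BJ)/def2-SVP in the gas phase raises the barrier, counted from the separated molecules, by 14.1 kcal/mol.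

Where does the step lead? To `CCN(C)C1=NN=N[C@]1(C)C(=O)OC`, with its closed ring. This step has a reaction energy of -7.8 kcal/mol at B3LYP-D3(BJ)/def2-SVP in the gas phase, in electronic energy, between the minima at the two ends of the path. It also has a reaction energy of -13.0 kcal/mol at ωB97M-V/def2-TZVP//B3LYP-D3(BJ)/def2-SVP in the gas phase, in electronic energy, between the minima at the two ends of the path.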